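Note to self, start with the drawing: `C[C@@H:9]1[CH:8]=[C:6](c2ccccc2F)[CH2:1][C:5]1=[O:3]>>C/[CH:9]=[CH:8]/[C:6](c1ccccc1F)=[CH2:1].[C-:5]#[O+:3]`. The reactant is a five-membered ring ketone. The carbonyl carbon is C5, with O3 on it, and its two ring neighbours are C1 and C9. C1 is a plain methylene. C9 carries a methyl group and one hydrogen, and it is the only stereocentre. Going on round the ring from C9 comes C8, an alkene carbon with one hydrogen, then C6, and these two share the ring's one carbon-carbon double bond. C6 carries the fluorophenyl group, with the fluorine ortho to the ring bond, and C6 closes the ring back to C1. So the carbonyl carbon has a methyl-bearing carbon on one flank and a methylene on the other, and the aryl group stands on the alkene carbon next to that methylene.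

On the product side the ring is gone. C5 and O3 leave as carbon monoxide. C1, C6, C8 and C9 stay in one open chain, a diene with the methyl group at the C9 end, the methylene C1 at the other end and the fluorophenyl group on C6. The C9-C8 double bond is drawn trans, with the methyl group and C6 on opposite sides, and C9 has stopped being a stereocentre.

Now the bonds. C9-C5 breaks and C1-C5 breaks: two bonds break and none forms. C8-C6 drops to a single bond. C9-C8 rises to a double bond, and C6-C1 rises to a double bond, so the ring's double bond has moved out to both sides. C5-O3 goes from the double bond of the ketone to the triple bond of carbon monoxide. No hydrogen changes its atom, so the whole step is a reshuffle among the five ring atoms and O3. The question now is how high the barrier for this step is.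

No structure was relaxed in a solvent: each number there rests on single points at the gas-phase geometries and is set against the gas phase; energies are electronic, at B3LYP-D3(BJ)/def2-SVP, the barrier counted from the minimum at the reactant end of the path; 0.5 kcal/mol or less counts as about the same. For this loss of carbon monoxide the calculation finds a barrier of 53.9 kcal/mol in the gas phase. Acetonitrile raises the barrier by 1.6 kcal/mol in the conductor-like model and raises it by 2.8 kcal/mol in SMD. Toluene raises the barrier by 0.9 kcal/mol in the conductor-like model and raises it by 2.3 kcal/mol in SMD. Of the two solvents in the conductor-like model, acetonitrile gives the higher barrier, by 0.7 kcal/mol. The charges are IAO charges. The labelled atoms are the ring carbons C1, C5, C6, C8 and C9 and the carbonyl oxygen O3, and at them C9-C5 and C1-C5 break, C9-C8 and C6-C1 rise to double bonds, C8-C6 drops to a single bond and C5-O3 goes from double to triple. The labelled atoms bear 0.43 e less charge, whatever its sign, at the transition state than at the reactant end of the path. Take 100 steps computed alike whose labelled atoms bear over 0.10 e less charge, signs aside, at the transition state: acetonitrile in the conductor-like model lowers the barrier in 31 of them, leaves it about the same in 36 and raises it in 33; this step is among the 33 with the higher barrier; in SMD acetonitrile raises this step's barrier.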